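Start at the reactant end of the path, where no bond has started to change and each of the two molecules is still intact: `C[C:7]#[N+:3][CH2-:9].C[C:5]#[C:4]c1ccc([N+](=O)[O-])cc1>>C[C:7]1=[N:3][CH2:9][C:5](C)=[C:4]1c1ccc([N+](=O)[O-])cc1`. The step drawn here, read from left to right, is a 1,3-dipolar cycloaddition of a nitrile ylide to an alkyne.

Taking the molecules one at a time, the nitrile ylide `[CH2-:9][N+:3]#[C:7]C` has a chain of three reacting atoms: C7, N3, C9. C7 carries a methyl group and is drawn triple-bonded to N3. N3 has the formal plus charge and bears no group of its own, just its links to C7 and C9. C9 is a methylene end: two hydrogens, the formal minus charge, and no other substituent.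

The alkyne `C[C:5]#[C:4]c1ccc([N+](=O)[O-])cc1` has its triple bond between C4 and C5. C5 carries a methyl group. C4 carries a benzene ring, and that ring has a nitro group para to C4. The nitro group is drawn with formal charges of its own, and it appears unchanged in the product.

Now, which atoms meet? Each end of the ylide chain joins one alkyne carbon, and two bonds form: C7-C4 and C9-C5. So the methyl-bearing C7 is joined to the aryl-bearing C4, and the methylene end C9 is joined to the methyl-bearing C5. Nothing is drawn as breaking. The changes in the drawing are in bond type: C4-C5 is triple in the alkyne and double in the product, and the carbon-nitrogen bond at C7 is triple in the ylide and double in the product. The formal charges on N3 and C9 are gone from the product as drawn.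

The product `C[C:7]1=[N:3][CH2:9][C:5](C)=[C:4]1c1ccc([N+](=O)[O-])cc1` is a five-membered ring containing one nitrogen. Going round it: C7, N3, C9, C5, C4, and back to C7. Each group stays on the atom that carried it: methyl on C7, methyl on C5, the nitrophenyl ring on C4. C9 is still a methylene carbon, now bonded to N3 and C5. N3 bears no substituent. The new bond C7-C4 links the ring's two double bonds.

At B3LYP-D3(BJ)/def2-SVP in the gas phase: electronic energies, counted from the complex of the two partners; a bond's progress is the share made of its change in Wiberg bond order between the path's two ends. This step's barrier is 10.0 kcal/mol and its reaction energy -83.7 kcal/mol. The saddle point has C7-C4 at 2.56 Å (bond order 0.13) and C9-C5 at 2.40 Å (bond order 0.24). 18%: so far, on the mean, the two forming bonds have come at the saddle point; over 207 steps of the class, computed alike, the median is 19%, and the middle eight tenths run from 16% to 20%: this step lies inside that span. These steps split at their median reaction energy, -86.8 kcal/mol: the more downhill half has its saddle points at a median of 18%, the other half at 19%: within a point of each other: in this class the two halves do not part; this step is of the less downhill half. Three classes computed alike, in the order of their median reaction energies, each with that median and with the median of how far the bonds have come at its saddle points: this step's own class, 207 steps: -86.8 kcal/mol, 19%; 97 steps of the kind a [2,3]-sigmatropic rearrangement of an allylic sulfoxide or selenoxide (the Mislow-Evans type): -10.3 kcal/mol, 45%; 381 steps of the kind a [1,7]-sigmatropic hydrogen shift: -0.7 kcal/mol, 50%. Eight of ten or more of the steps of this step's class keep within 3 points of its median; allow for as much on a next step of the class. At the more reliable ωB97M-V/def2-TZVP the median reaction energy for the [2,3]-sigmatropic rearrangement of an allylic sulfoxide or selenoxide would be about -1 kcal/mol in place of -10.3 kcal/mol. By experiment, the equilibrium between an allylic sulfoxide and its sulfenate usually lies on the side of the sulfoxide.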